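`c1ccc([C:4]2=[CH:2][C:5](=[O:7])[C:10](=[O:8])[O:6]2)c(-c2ccncc2)c1`

The reactant is a five-membered ring built from C4, C2, C5, C10 and O6. C10 stands between the ring oxygen O6 and C5, and it bears the carbonyl oxygen O8. C5 bears a second carbonyl oxygen, O7, and is joined to C2, a ring carbon with one hydrogen. C4, the other neighbour of O6, is double-bonded to C2 and carries a benzene ring, and the position next to that attachment on the benzene ring holds a pyridine ring, joined through the carbon opposite its nitrogen.

The step as drawn is `c1ccc([C:4]2=[CH:2][C:5](=[O:7])[C:10](=[O:8])[O:6]2)c(-c2ccncc2)c1>>c1ccc([C:4]([CH:2]=[C:5]=[O:7])=[O:6])c(-c2ccncc2)c1.[C-:10]#[O+:8]`. As drawn, from left to right, this step is a loss of carbon monoxide from a furan-2,3-dione to an alpha-oxoketene.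

Two bonds break, O6-C10 and C10-C5, and C10 departs with O8 as carbon monoxide. The ring is gone on the right-hand side. O6-C4 rises to a double bond, C5-C2 rises to a double bond, C10-O8 rises to a triple bond, and C2-C4 drops to a single bond, while C5 stays bonded to O7. The saddle point and the minima on both sides were optimised at B3LYP-D3(BJ)/def2-SVP, and every other level here is a single point on those geometries.

How high is the barrier for this step, what is its reaction energy, and how far do the two numbers differ from level to level? Barriers are counted from the reactant at its lowest located minimum; unless something else is named they are given in electronic energy, in the gas phase, at B3LYP-D3(BJ)/def2-SVP. The calculation gives a barrier of 28.7 kcal/mol in electronic energy above the reactant at its lowest located minimum at B3LYP-D3(BJ)/def2-SVP in the gas phase. For the step as a whole there is a reaction energy in electronic energy between the separate, relaxed molecules of the two sides at B3LYP-D3(BJ)/def2-SVP in the gas phase that comes to 21.4 kcal/mol.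

The first single point uses PBE0-D3(BJ)/def2-SVP. It yields a barrier of 35.1 kcal/mol in electronic energy above the reactant at its lowest located minimum at PBE0-D3(BJ)/def2-SVP//B3LYP-D3(BJ)/def2-SVP in the gas phase. The two sides of the step are separated by a reaction energy in electronic energy between the separate, relaxed molecules of the two sides at PBE0-D3(BJ)/def2-SVP//B3LYP-D3(BJ)/def2-SVP in the gas phase that comes to 29.5 kcal/mol. Set against B3LYP-D3(BJ)/def2-SVP, PBE0-D3(BJ)/def2-SVP//B3LYP-D3(BJ)/def2-SVP raises the barrier, counted from the reactant at its lowest located minimum, by 6.4 kcal/mol, both in electronic energy in the gas phase.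

Two levels remain, with one functional and two basis sets: M06-2X/6-311+G(d,p) and M06-2X/def2-TZVP. The single point with the first of these basis sets returns a barrier of 28.6 kcal/mol in electronic energy above the reactant at its lowest located minimum at M06-2X/6-311+G(d,p)//B3LYP-D3(BJ)/def2-SVP in the gas phase. For the two sides it returns a reaction energy in electronic energy between the separate, relaxed molecules of the two sides at M06-2X/6-311+G(d,p)//B3LYP-D3(BJ)/def2-SVP in the gas phase that comes to 12.6 kcal/mol. Set against B3LYP-D3(BJ)/def2-SVP, M06-2X/6-311+G(d,p)//B3LYP-D3(BJ)/def2-SVP moves the barrier, counted from the reactant at its lowest located minimum, by 0.1 kcal/mol, which counts as about the same, both in electronic energy in the gas phase.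

The second basis set brings a barrier of 29.4 kcal/mol in electronic energy above the reactant at its lowest located minimum at M06-2X/def2-TZVP//B3LYP-D3(BJ)/def2-SVP in the gas phase. Its entry for the two sides is a reaction energy in electronic energy between the separate, relaxed molecules of the two sides at M06-2X/def2-TZVP//B3LYP-D3(BJ)/def2-SVP in the gas phase that comes to 13.8 kcal/mol. Set against B3LYP-D3(BJ)/def2-SVP, M06-2X/def2-TZVP//B3LYP-D3(BJ)/def2-SVP moves the barrier, counted from the reactant at its lowest located minimum, by 0.7 kcal/mol, which counts as about the same, both in electronic energy in the gas phase.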